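Notes to self, starting at the reactant end, with every bond still as drawn. The reactant is `C[CH:3](CO[C:2](C=O)=[CH2:8])[NH2:9]`. C3 carries a methyl group, the hydrogen H3, the amine nitrogen N9 and a methylene group that leads through the ether oxygen to C2. N9 carries H9. C2 also bears the aldehyde group and is doubly bonded to the terminal methylene carbon C8. The product is `[H]/[N:9]=[C:3](/C)CO[CH:2](C=O)[CH3:8]`: an imine at one end, a saturated carbon pair at the other.

Bookkeeping from the drawings. Two bonds break: C3-H3 breaks, and N9-H9 breaks. Two bonds form: C2-H3 forms, and C8-H9 forms. C3-N9 rises to a double bond. C2-C8 drops to a single bond. The amine end hands two hydrogens to the alkene end of the same molecule. The reacting atoms C3, H3, C2, C8, H9 and N9 form a ring of six atoms at the transition state.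

Questions to carry along the path. Where does the transition state lie? Do the four bonds to hydrogen change in one go or in separate phases? Which transfer has come further at the saddle point, that of H9 or that of H3? How high is the barrier?

Two conventions for everything below: the bond orders are of Wiberg's kind, in the IAO basis and the charges are IAO charges. Also, energies are given in electronic energy at B3LYP-D3(BJ)/def2-SVP in the gas phase, unless something else is named, and a barrier is counted from the minimum at the reactant end of the path.

At a point near the start of the stretch, the things to look at are the two hydrogens, each between its old partner and its new one. In the calculation, 26% into the stretch of the path in which the bonds change, the electronic energy at B3LYP-D3(BJ)/def2-SVP in the gas phase stands at 39.7 kcal/mol above the minimum at the reactant end of the path; C2-H3 is 1.70 Å long (bond order 0.11), C8-H9 is 1.64 Å long (0.16), C3-H3 is 1.13 Å long (0.79), N9-H9 is 1.09 Å long (0.77).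

Next thing to locate is the saddle point itself. On the computed path, the transition state comes at 44% of the stretch of the path in which the bonds change, and judged by how far the bond changes have come, the transition state is central.

Now the two hydrogens at that saddle point. On the forming side, at the transition state, C8-H9 is further along than C2-H3. On the breaking side, N9-H9 is further along than C3-H3 at the transition state. For H3 alone, at the transition state, C3-H3 and C2-H3 are about equally far along.

On the question of phases, along the path the bonds change in one stage. The midpoints of the H9 bonds are these: N9-H9 reaches half of its change at 40% of the stretch of the path in which the bonds change, and C8-H9 reaches half of its change at 40% of that stretch. For the H3 bonds, C3-H3 reaches half of its change at 50% of that stretch, and C2-H3 reaches half of its change at 52% of that stretch.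

The height comes next. The path's own saddle point gives a barrier of 55.1 kcal/mol in electronic energy above the minimum at the reactant end of the path at B3LYP-D3(BJ)/def2-SVP in the gas phase. A single-point energy on the same geometries gives a barrier of 62.3 kcal/mol in electronic energy above the minimum at the reactant end of the path at ωB97M-V/def2-TZVP//B3LYP-D3(BJ)/def2-SVP in the gas phase.

Finally, the product end of the stretch, where H3 and H9 are to be checked against both their partners. There, 99% into the stretch of the path in which the bonds change, the electronic energy at B3LYP-D3(BJ)/def2-SVP in the gas phase stands at 19.3 kcal/mol above the minimum at the reactant end of the path; C2-H3 is 1.11 Å long (bond order 0.83), C8-H9 is 1.09 Å long (0.92), C3-H3 is 1.87 Å long (0.04), N9-H9 is 2.00 Å long (0.04).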